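`CC[C@@H:1](C)[C:4](=O)[N:3]=[N+:2]=[N-:8]`

Study notes on this azide. C4 is a carbonyl carbon with the azide chain on it through N3, and next to it stands C1, which carries an ethyl group, a methyl group and a hydrogen. The step as drawn: `CC[C@@H:1](C)[C:4](=O)[N:3]=[N+:2]=[N-:8]>>CC[C@@H:1](C)[N:3]=[C:4]=O.[N:2]#[N:8]`. The step drawn here, read from left to right, is a Curtius rearrangement. The left side is that one azide, with N2 formally positive and N8 formally negative. The right side is two neutral molecules: an isocyanate, `CC[C@@H:1](C)[N:3]=[C:4]=O`, and dinitrogen, `[N:2]#[N:8]`, built from N2 and N8. New on the product side is C1-N3: C1 passes from C4 to N3. C1-C4 breaks, and N3-N2 breaks. C4-N3 rises to a double bond, and C4 ends up with two double bonds, one to N3 and one to oxygen. N2-N8, drawn double in the azide, is a triple bond in dinitrogen.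

Only the level of the energy changes: the geometries are those of B3LYP-D3(BJ)/def2-SVP; by reaction energy is meant the difference between the separate, relaxed molecules of the two sides; all energies are electronic energies in the gas phase. This step's reaction energy is -45.1 kcal/mol at B3LYP-D3(BJ)/def2-SVP and -53.9 kcal/mol at ωB97M-V/def2-TZVP: the reaction energy shifts by -8.8 kcal/mol. In this class, with 224 steps counted, the median shift is -9.1 kcal/mol, with eight of ten between -9.6 kcal/mol and -8.6 kcal/mol; this step, one of those counted, lies inside that span. For a further step in this class, the reaction energy at ωB97M-V/def2-TZVP is estimated as the one at B3LYP-D3(BJ)/def2-SVP less 9.1 kcal/mol, usually to within 0.5 kcal/mol, as far as that span reaches from the median; that margin is on the change of level alone. Applied to this step, the rule turns -45.1 kcal/mol into -54.2 kcal/mol (less 9.1 kcal/mol); the value computed at ωB97M-V/def2-TZVP is -53.9 kcal/mol, 0.3 kcal/mol away, inside the margin.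

How often such an estimate holds was counted on some computed cases of the class; for further cases it may hold less often.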